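Look at the step as drawn: `c1cc[c:6]([O:2]/[CH:1]=[N:5]/c2ccco2)cc1>>c1cc[c:6]([N:5](c2ccco2)[CH:1]=[O:2])cc1`. What sits on the reacting atoms? C6 is the ring carbon of a phenyl group, and in the reactant it is bonded to O2. O2 links that phenyl group to C1, a carbon that carries one hydrogen and a double bond to N5. N5 bears a furan ring, attached through the ring carbon next to the furan oxygen. The step drawn here, read from left to right, is a Chapman rearrangement. What is each molecule, then? You have on the left `[CH:1](=[N:5]\c1ccco1)/[O:2][c:6]1ccccc1`, an aryl imidate, in which C1 holds both the oxygen and the nitrogen. On the right you have `[O:2]=[CH:1][N:5]([c:6]1ccccc1)c1ccco1`, a formamide. Which bonds are new and which are gone? C6-N5 forms, and it joins the phenyl group to N5. C6-O2 breaks. O2-C1 rises to a double bond, and C1-N5 drops to a single bond. What do you find at the heteroatoms on the product side? N5 has three carbon partners: C6 of the phenyl group, the furan ring carbon and the formyl carbon C1. O2 is a carbonyl oxygen, with C1 as its one partner.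

Each reaction energy is taken between the reactant and the product, each at its lowest located minimum; the two levels differ in how the energy is computed, not in the structures: the geometries are those of B3LYP-D3(BJ)/def2-SVP; electronic energies in the gas phase are used throughout. From M06-2X/def2-TZVP to ωB97M-V/def2-TZVP this step's reaction energy goes from -12.9 kcal/mol to -14.8 kcal/mol; the shift is -1.9 kcal/mol. For this class (151 counted steps), the shift has a median of -1.2 kcal/mol, eight of ten from -1.7 kcal/mol to -0.7 kcal/mol; this step, one of those counted, lies under that span. With a further step of this class in hand, take 1.2 kcal/mol off the value at M06-2X/def2-TZVP, and the result estimates that step's reaction energy at ωB97M-V/def2-TZVP, with a margin of 0.5 kcal/mol, as far as that span reaches from the median; what the margin covers is the shift's spread among the counted steps, not the error of either level. This step by the rule: -12.9 kcal/mol less 1.2 kcal/mol comes to -14.1 kcal/mol, against -14.8 kcal/mol at ωB97M-V/def2-TZVP; the difference, 0.7 kcal/mol, is outside the margin.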